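`CCC(=O)[C:9](/[CH:6]=[N:2]/C)=[CH:4]/[O:3][C:8](C)=O>>CCC(=O)/[C:9](=[CH:6]/[N:2](C)[C:8](C)=O)[CH:4]=[O:3]`

`C/[N:2]=[CH:6]/[C:9]([N+](=O)[O-])=[CH:4]\[O:3][C:8](C)=O>>C[N:2](/[CH:6]=[C:9](/[N+](=O)[O-])[CH:4]=[O:3])[C:8](C)=O`

Read from left to right, both reactions drawn here are of one class: each is a 1,5-shift of an acyl group from oxygen to nitrogen.

What stays the same in both reactions is the frame: a chain of five atoms, O3, C4, C9, C6 and N2, with an acetyl group on O3 and a methyl group on N2. Each reactant is an enol acetate at one end of that chain and an imine at the other; C4 carries O3 and is doubly bonded to C9, and C6 is doubly bonded to N2. In both, the new bond N2-C8 forms and O3-C8 breaks, C8 being the carbonyl carbon of the acetyl group. Along the chain, C4-O3 rises to a double bond, C9-C4 drops to a single bond, C6-C9 rises to a double bond and N2-C6 drops to a single bond. The one group that is changed stands on C9, the middle atom of the chain: the propanoyl member has a propanoyl group there, bonded through its carbonyl carbon, and the nitro member has a nitro group, bonded through its nitrogen. C9 belongs to neither N2-C8 nor O3-C8; it is two bonds from N2 and two from O3. Each product is an acetamide at N2, with C4 now an aldehyde carbon, and the group on C9 is as it was in the reactant.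

The energies at both levels rest on the geometries optimised at B3LYP-D3(BJ)/def2-SVP; the numbers compared are electronic energies in the gas phase; a gap is called only where it is larger than 1.0 kcal/mol; the two barriers have the same kind of zero: the reactant at its lowest located minimum.

For the propanoyl member the barrier at B3LYP-D3(BJ)/def2-SVP is 8.8 kcal/mol, for the nitro member it is 5.0 kcal/mol, a gap of 3.8 kcal/mol with the nitro member as the lower.

At B3LYP-D3(BJ)/def2-TZVP the calculation gives 8.5 kcal/mol for the propanoyl member and 5.3 kcal/mol for the nitro member: the nitro member has the lower barrier, by 3.2 kcal/mol.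

With the change of level the propanoyl member's barrier moves by -0.3 kcal/mol and the nitro member's by +0.3 kcal/mol; the gap between the two, counted as the nitro member's barrier less the propanoyl member's, changes from -3.8 kcal/mol to -3.2 kcal/mol, by 0.6 kcal/mol.

Among 151 counted pairs that 137 reactions of the class form, the median size of a barrier's move is 2.2 kcal/mol, that of a gap's move 0.5 kcal/mol; 1.2 kcal/mol or less is the move of eight gaps in ten; 92 of the pairs have a gap that is called at B3LYP-D3(BJ)/def2-SVP: at B3LYP-D3(BJ)/def2-TZVP the order is kept in 85 of these, turned round in none and too close to call in 7; the class's count takes in this pair too.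

Where a further pair of the class comes in, what the gap is at B3LYP-D3(BJ)/def2-SVP serves as the estimate at B3LYP-D3(BJ)/def2-TZVP, and eight of ten stay within 1.2 kcal/mol of that; a barrier by itself moves by 2.2 kcal/mol in the median, at least twice as far as a gap (0.5 kcal/mol); the 1.2 kcal/mol comes from the spread of the gaps' moves and says nothing of the error of either level.

Here the gap moves by 0.6 kcal/mol, which is within the allowance of 1.2 kcal/mol; and the order stands: the lower barrier is the nitro member's at B3LYP-D3(BJ)/def2-SVP and at B3LYP-D3(BJ)/def2-TZVP.

How often such an estimate holds was counted on some computed cases of the class; for further cases it may hold less often.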